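On seeing the two structures the forecaster thought of one question: what would have to move from one molecule to the other.

The structures are drawn as `COC[CH2:5][OH:3].C[N:7]=[CH2:4]>>COC[CH:5]=[O:3].C[NH:7][CH3:4]`.

As drawn, from left to right, this step is an uncatalysed transfer of two hydrogens from an alcohol to an imine.

Partner A is `COC[CH2:5][OH:3]`, which bears O3, H3, C5 and H5, and partner B is `[CH2:4]=[N:7]C`, which bears C4 and N7.

What can be read off the drawing? In partner A, C5 bears O3 and H5, and O3 bears H3. The carbon next to C5 carries a methoxy group. In partner B, C4 and N7 share a double bond, and N7 carries a methyl group. As drawn, H5-C5 and O3-H3 break, while H5-C4 and H3-N7 form. C5-O3 rises to a double bond and C4-N7 drops to a single bond.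

How hard should this crossing be? The forecaster pictured both hydrogens moving through one cyclic arrangement. H3 would go over as a proton, and H5 would go over as a hydride. The forecaster reasoned that both partners would have to align with no catalyst to relay the proton. It expected that demand to make the barrier a hard one to cross.

What should the changing bonds look like at the top? The proton transfer from O3 to N7 should be the easier motion and should run ahead. The forecaster expected the hydride movement between the two carbons to lag and to be the main source of the barrier. So O3-H3 should already be stretched at the transition state, and H5-C4 should still be long.

Where on the path should the transition state lie? The two sides should lie close in energy, and the hydride should be shared evenly. The forecaster concluded that the transition state should sit centrally.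

The calculation begins with the separate partners. Partner A has the HOMO of partner A at -7.1 eV at B3LYP-D3(BJ)/def2-SVP and the LUMO of partner A at 1.2 eV at B3LYP-D3(BJ)/def2-SVP. Partner B has the HOMO of partner B at -6.9 eV at B3LYP-D3(BJ)/def2-SVP and the LUMO of partner B at -0.3 eV at B3LYP-D3(BJ)/def2-SVP. Which pairing of these orbitals lies closest? The gap from the HOMO of partner A to the LUMO of partner B at B3LYP-D3(BJ)/def2-SVP, 6.9 eV, is smaller than the gap from the HOMO of partner B to the LUMO of partner A at B3LYP-D3(BJ)/def2-SVP, 8.1 eV.

What motion carries the step over its saddle point? The path has a single stage, and the saddle point has a single imaginary frequency of 1117i cm-1. Within that motion, O3-H3 makes up 38% of the stretching of the four forming and breaking bonds in the imaginary mode, and H5-C4 makes up 24% of the stretching of the four forming and breaking bonds in the imaginary mode. The other two shares complete the motion: H3-N7 makes up 21% of the stretching of the four forming and breaking bonds in the imaginary mode, and H5-C5 makes up 18% of the stretching of the four forming and breaking bonds in the imaginary mode.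

How high is the climb to that saddle point? Here the level is ωB97M-V/def2-TZVP//B3LYP-D3(BJ)/def2-SVP in the gas phase, energies are told in electronic energy and a barrier is measured from the separated molecules, save where something else is named. In the calculation the step faces a barrier of 30.0 kcal/mol above the separated molecules, in electronic energy at ωB97M-V/def2-TZVP//B3LYP-D3(BJ)/def2-SVP in the gas phase. The blind forecast of 36.0 kcal/mol for the barrier in electronic energy above the separated molecules at ωB97M-V/def2-TZVP//B3LYP-D3(BJ)/def2-SVP in the gas phase turned out 6.0 kcal/mol too high.

The geometry of the saddle point comes next, beginning with the hydroxyl group. The optimised path has an O3-H3 distance of 0.98 Å at the reactant end of the path and an O3-H3 distance of 1.34 Å at the transition state. The forecast of 1.20 Å for O3-H3 turned out 0.14 Å too short.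

Now the contact between the hydrogen and the imine carbon. Against an H5-C4 distance of 1.12 Å at the product end of the path, the optimised structure has an H5-C4 distance of 1.53 Å at the transition state. The forecast of 1.45 Å for H5-C4 turned out 0.08 Å too short, which counts as a hit.

The two bonds still unnamed have lengths of their own. On the nitrogen side the path shows an H3-N7 distance of 1.02 Å at the product end of the path and an H3-N7 distance of 1.16 Å at the transition state. On the alcohol carbon it shows an H5-C5 distance of 1.11 Å at the reactant end of the path and an H5-C5 distance of 1.27 Å at the transition state.

The last question concerns the look of the transition state. Bond orders are Wiberg bond orders in the IAO basis and charges are IAO charges, at B3LYP-D3(BJ)/def2-SVP. The charges come in pairs, one for each end of the comparison. The alcohol carbon has -0.02 e on C5 at the reactant end of the path and 0.08 e on C5 at the transition state. The imine carbon has -0.09 e on C4 at the reactant end of the path and -0.12 e on C4 at the transition state. The imine nitrogen has -0.22 e on N7 at the reactant end of the path and -0.28 e on N7 at the transition state.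

The heavy-atom bonds of the two partners show a bond order of 1.28 for C5-O3 and a bond order of 1.46 for C4-N7. For the bonds to hydrogen, the bond order of H3-N7 at the transition state, 0.58, is larger than that of H5-C4, 0.33. On the breaking side, the bond order of O3-H3 at the transition state, 0.31, is smaller than that of H5-C5, 0.59.

How far has each of these four come? Around the hydroxyl hydrogen, O3-H3 has covered 61% of the way to its product bond order at the transition state, and H3-N7 has covered 60% of the way to its product bond order. Around the carbon-bound hydrogen, H5-C5 has covered 37% of the way to its product bond order, and H5-C4 has covered 35% of the way to its product bond order. The hydride is thus still bound more to C5 than to C4, rather than shared evenly as forecast. The four forming and breaking bonds have made 48% of their change in bond order on average. The blind forecast that the transition state would be central holds: the transition state is central.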